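`CN(C)C(=O)[C@@H:9]([CH3:6])[O:1][CH:8]=[O:3]>>CN(C)C(=O)[CH:9]=[CH2:6].[O:1]=[CH:8][OH:3]`

`COC(=O)[C@@H:9]([CH3:6])[O:1][CH:8]=[O:3]>>COC(=O)[CH:9]=[CH2:6].[O:1]=[CH:8][OH:3]`

Each of the two reactions drawn here, read from left to right, is an ester pyrolysis (syn elimination of an acid from a carboxylic or carbonic ester).

What stays the same in the 1-(dimethylcarbamoyl)ethyl member and the 1-(methoxycarbonyl)ethyl member is the reacting part: each molecule is a formate ester, with the formyl carbon C8 carrying the carbonyl oxygen O3 and bonded through O1 to C9. C9 also bears a hydrogen, the methyl carbon C6 and a carbonyl group. In both reactions the H6-O3 bond forms, while the H6-C6 bond and the C9-O1 bond break. C6-C9 rises to a double bond, O1-C8 rises to a double bond, and C8-O3 drops to a single bond. In the transition state, H6, O3, C8, O1, C9 and C6 form a ring of six atoms.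

The change lies in the carbonyl group on C9. In the 1-(dimethylcarbamoyl)ethyl member, its carbon is bonded to a nitrogen bearing two methyl groups; in the 1-(methoxycarbonyl)ethyl member, that carbon is bonded to the oxygen of a methoxy group. This group is attached directly to C9, a ring atom that changes its bonds, and stands outside the ring itself. Both reactions give formic acid, with the former H6 on O3. The alkene is the dimethylamide of acrylic acid from the 1-(dimethylcarbamoyl)ethyl member and methyl acrylate from the 1-(methoxycarbonyl)ethyl member.

The geometries come from the gas phase for both media; at 1.0 kcal/mol or less a gap counts as too close to call; either member's barrier starts from the reactant at its lowest located minimum; the barriers are given in electronic energy, all of them at B3LYP-D3(BJ)/def2-SVP.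

In the gas phase one finds a barrier of 46.6 kcal/mol for the 1-(dimethylcarbamoyl)ethyl member and of 48.3 kcal/mol for the 1-(methoxycarbonyl)ethyl member, a gap of 1.7 kcal/mol with the 1-(dimethylcarbamoyl)ethyl member as the lower.

In a conductor-like polarizable continuum model of toluene, the 1-(dimethylcarbamoyl)ethyl member has a barrier of 46.6 kcal/mol and the 1-(methoxycarbonyl)ethyl member one of 48.5 kcal/mol: the 1-(dimethylcarbamoyl)ethyl member has the lower barrier, by 1.9 kcal/mol.

The barriers move by 0.0 kcal/mol for the 1-(dimethylcarbamoyl)ethyl member and by +0.2 kcal/mol for the 1-(methoxycarbonyl)ethyl member between the gas phase and the conductor-like model of toluene: the gap (the 1-(methoxycarbonyl)ethyl member's barrier less the 1-(dimethylcarbamoyl)ethyl member's) goes from +1.7 kcal/mol to +1.9 kcal/mol and so moves by 0.2 kcal/mol.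

Taking the counted pairs of the class together, 157 pairs of 169 reactions, a gap moves by 0.4 kcal/mol in the median where a barrier moves by 0.4 kcal/mol (sizes alone), and by 0.8 kcal/mol or less in eight pairs of ten; where the gap is called in the gas phase, in 105 pairs, the order holds in the conductor-like model of toluene in 100, turns in none and is too close to call in 5; this pair is among those counted.

As for a further pair of this class, the gap in the gas phase carries over to the conductor-like model of toluene as it is, within 0.8 kcal/mol in eight cases of ten; a barrier's own median move, 0.4 kcal/mol, does not exceed a gap's 0.4 kcal/mol; what is counted is what the change of medium does to a pair's gap, not the error of the continuum model.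

Worked on this pair: a move of 0.2 kcal/mol, within the allowance of 0.8 kcal/mol; and the order stands: the lower barrier is the 1-(dimethylcarbamoyl)ethyl member's in the gas phase and in the conductor-like model of toluene.

How often such an estimate holds was counted on some computed cases of the class; for further cases it may hold less often.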